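`CC[N:7]=[N+:8]=[N-:3].C[C:1]1=[CH:6]C1>>CC[N:7]1[N:8]=[N:3][C@:1]2(C)C[C@H:6]12`

`C[Si](C)(C)[N:7]=[N+:8]=[N-:3].C[C:1]1=[CH:6]C1>>C[Si](C)(C)[N:7]1[N:8]=[N:3][C@@:1]2(C)C[C@@H:6]12`

As drawn, from left to right, either reaction is a 1,3-dipolar cycloaddition of an azide to an alkene.

The ethyl member and the trimethylsilyl member differ at one position: the group on N7 of the azide. In the ethyl member that group is bonded to N7 through a methylene carbon; in the trimethylsilyl member it is bonded to N7 through silicon, which carries three methyl groups. The rest of the drawing is common to both, except that the products' ring systems are drawn as mirror images; the hand is arbitrary, since each reaction gives both enantiomers. The azide is a chain of three nitrogens, N7, N8 and N3, with N8 formally positive and N3 formally negative. Its partner in both reactions is a methylcyclopropene: a three-membered carbon ring with a double bond C1-C6, a methyl group on C1, a hydrogen on C6 and a methylene carbon as the third ring atom. Two bonds form, N7-C6 and N3-C1, and no bond breaks outright. C6-C1 drops to a single bond, and N7-N8 drops to a single bond. The varied group thus stands directly on an atom that gains a bond. Each product is a bicycle: a five-membered triazoline ring of N7, N8, N3, C1 and C6, with a double bond between N8 and N3, fused along C1-C6 to a cyclopropane.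

No structure is optimised anew for either level: the geometries are those of B3LYP-D3(BJ)/def2-SVP; the numbers compared are electronic energies in the gas phase; no lower barrier is named where the two lie within 1.0 kcal/mol; either member's barrier starts from the separated molecules.

The ethyl member comes to a barrier of 10.5 kcal/mol at B3LYP-D3(BJ)/def2-SVP, the trimethylsilyl member to one of 12.4 kcal/mol; the ethyl member's is the lower by 1.9 kcal/mol.

At B3LYP-D3(BJ)/def2-TZVP one finds a barrier of 14.0 kcal/mol for the ethyl member and of 15.9 kcal/mol for the trimethylsilyl member; between the two lies a gap of 1.9 kcal/mol, the ethyl member being the lower.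

The change from B3LYP-D3(BJ)/def2-SVP to B3LYP-D3(BJ)/def2-TZVP moves the ethyl member's barrier by +3.5 kcal/mol and the trimethylsilyl member's by +3.5 kcal/mol: taken as the trimethylsilyl member's barrier less the ethyl member's, the gap is +1.9 kcal/mol before the change and after, no move to the tenth.

Taking the counted pairs of the class together, 490 pairs of 505 reactions, the median size of a barrier's move is 4.1 kcal/mol, that of a gap's move 0.5 kcal/mol; 1.0 kcal/mol or less holds for eight of ten gaps; among the 278 pairs with a called gap at B3LYP-D3(BJ)/def2-SVP the order is the same at B3LYP-D3(BJ)/def2-TZVP for 234, the other way round for none and too close to call for 44; this pair is among those counted.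

For a further pair of this class, take the gap at B3LYP-D3(BJ)/def2-SVP as the estimate of the gap at B3LYP-D3(BJ)/def2-TZVP, usually to within 1.0 kcal/mol; a single barrier is another matter: its median move, 4.1 kcal/mol, is at least twice the gap's, 0.5 kcal/mol; how true either level is lies outside these numbers.

Here the gap moves by 0.0 kcal/mol and so lies within the 1.0 kcal/mol that eight of ten keep; and the order stands: the lower barrier is the ethyl member's at B3LYP-D3(BJ)/def2-SVP and at B3LYP-D3(BJ)/def2-TZVP.

How often such an estimate holds was counted on some computed cases of the class; for further cases it may hold less often.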